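Student: When `[N-]=[N+]=O` adds across the ring double bond of `CC(C)N1C(=O)C=CC1=O`, how does the reaction run from one end to the other, and how high is the climb?

Tutor: Let us begin with what the drawings tell us. With labels, the small partner is `[N-:2]=[N+:4]=[O:8]`, a chain of three atoms: N2 at one end carries the formal negative charge, N4 in the middle the formal positive charge, and O8 closes the chain at the other end. The other partner is `CC(C)N1C(=O)[CH:5]=[CH:7]C1=O`, a ring of five atoms as drawn. It holds one nitrogen, which bears an isopropyl group, two carbonyl carbons on either side of that nitrogen, and the two alkene carbons C5 and C7. Each of C5 and C7 carries one hydrogen and sits next to one carbonyl group, so the two ends of the alkene look alike in the drawing. The two ends of the three-atom chain are different elements.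

Now the product, `CC(C)N1C(=O)[C@@H:5]2[O:8][N:4]=[N:2][C@@H:7]2C1=O`. O8-C5 forms and N2-C7 forms. C5-C7 and N4-O8 each drop to a single bond. The chain and the two alkene carbons end up in a new ring fused to the old one, and at the saddle point the reacting atoms form a ring of five atoms.

That leaves questions the drawings cannot settle. Does the path run through an intermediate? Where on it does the transition state lie? How far has each new bond come at a given place? How high is the barrier?

Two conventions before any number. On energies, barriers are counted from the complex of the two partners; unless something else is named they are given in electronic energy, in the gas phase, at B3LYP-D3(BJ)/def2-SVP. On bonding, by bond order is meant the Wiberg bond order in the IAO basis.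

On the course of the path as a whole, the path runs in one stage. Start at the reactant end and look at the two gaps between chain ends and alkene carbons: at 2% of the stretch of the path in which the bonds change the electronic energy at B3LYP-D3(BJ)/def2-SVP in the gas phase is 12.5 kcal/mol above the complex of the two partners, with O8-C5 at 2.44 Å (bond order 0.05), N2-C7 at 2.46 Å (0.05).

Next, look for the place where each new bond reaches its midpoint. In the calculation, O8-C5 is half changed at 58% of the stretch of the path in which the bonds change, and N2-C7 is half changed at 51% of that stretch.

Where is the top of the hill? The computed profile says that the transition state comes at 49% of that stretch, and judged by how far the bond changes have come, the transition state is central.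

How high is that top? The path's own level gives a barrier in electronic energy above the complex of the two partners at B3LYP-D3(BJ)/def2-SVP in the gas phase that comes to 28.5 kcal/mol. A single-point energy on the same geometries yields a barrier in electronic energy above the complex of the two partners at ωB97M-V/def2-TZVP//B3LYP-D3(BJ)/def2-SVP in the gas phase that comes to 31.7 kcal/mol.

Finally, go to the product end and look again at the same two contacts, now the closing edges of the new ring: at 96% of the stretch of the path in which the bonds change the electronic energy at B3LYP-D3(BJ)/def2-SVP in the gas phase is 5.5 kcal/mol above the complex of the two partners, with O8-C5 at 1.56 Å (bond order 0.84), N2-C7 at 1.55 Å (0.92).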